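Which bonds have to be made and broken between the labelled atoms of `C[C:4](/[CH:6]=[C:8](/c1cccc(F)c1)[CH:3]=[CH2:9])=[C:1]=O>>C[C:4]1=[CH:6][C:8](c2cccc(F)c2)=[CH:3][CH2:9][C:1]1=O`? The step drawn here, read from left to right, is a six-electron ring closure of a dienylketene to a cyclohexa-2,4-dienone. You make one bond, C1-C9, and you break none. What are the two ends of that bond? Look at C1 in the reactant: it is the ketene carbon that holds the oxygen by a double bond, and it is double-bonded to C4 as well. C4 carries a methyl group and a single bond to C6. C6 bears one hydrogen and a double bond to C8. C8 carries a phenyl ring with a fluorine in the meta position, and a single bond to C3. C3 bears one hydrogen and a double bond to C9, and C9 is a methylene end. What happens to the other bonds of the chain when C1-C9 forms? C1-C4 drops to a single bond. C4-C6 rises to a double bond. C6-C8 drops to a single bond. C8-C3 rises to a double bond. C3-C9 drops to a single bond. Now read the product. Its ring has six members: C1, C4, C6, C8, C3 and C9. C1 is now a ketone carbon, flanked by C4 and C9, and C9 is a ring methylene between C1 and C3.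

Nothing was optimised in a solvent model: the gas-phase geometries are kept, and the energy in such a model is computed on them as they are; the level is B3LYP-D3(BJ)/def2-SVP throughout, and the kind of energy is electronic; the zero of every barrier is the minimum at the reactant end of the path. From the gas phase to a conductor-like polarizable continuum model of toluene this step's barrier goes from 6.3 kcal/mol to 6.0 kcal/mol; the shift with the change of medium is -0.3 kcal/mol. Looking at all 67 counted steps of this class, this change of medium moves the barrier by -0.2 kcal/mol in the median; -0.3 kcal/mol to -0.1 kcal/mol covers eight of ten steps; this step, itself counted, lies at the lower edge of that span. Turning to a further step of this class, the barrier in the conductor-like model of toluene is estimated as the one in the gas phase less 0.2 kcal/mol, the margin being 0.1 kcal/mol (so far does the span reach from its median); the margin is on the shift alone, not on how true the continuum model is. On the present step 6.3 kcal/mol less 0.2 kcal/mol comes out at 6.1 kcal/mol; the barrier computed in the conductor-like model of toluene is 6.0 kcal/mol; the two lie 0.1 kcal/mol apart, inside the margin; had nothing been taken off, 0.3 kcal/mol would lie between the two.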